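`c1cc(-c2ccoc2)[n:3][c:4]([N:1]=[N+:5]=[N-:9])c1>>c1cc(-c2ccoc2)[n:3]2[n:9][n:5][n:1][c:4]2c1`

`FC(F)(F)c1cccc(-c2ccc[c:4]([N:1]=[N+:5]=[N-:9])[n:3]2)c1>>FC(F)(F)c1cccc(-c2ccc[c:4]3[n:1][n:5][n:9][n:3]23)c1`

Read from left to right, both reactions drawn here are of one class: each is an azide-tetrazole ring closure.

Both the 3-furyl member and the 3-(trifluoromethyl)phenyl member start from a pyridine ring that bears an azide chain on C4, a ring carbon bonded to the ring nitrogen N3. The chain runs from N1, attached to C4, through N5, which carries a formal positive charge, to the terminal atom N9, which carries a formal negative charge. The reacting atoms and their bonds are the same in both reactions. N3-N9 forms as the one new bond, and the drawing shows no bond that breaks. C4-N1 gains double-bond character. The one group that differs stands on the other ring carbon bonded to N3, which places it next to an atom that gains a bond and outside the set of reacting atoms. In the 3-furyl member this group is a furan ring, joined through a carbon that has no bond to the ring oxygen. In the 3-(trifluoromethyl)phenyl member it is a benzene ring with a trifluoromethyl group at the meta position to the link with the pyridine ring. Each product contains a five-membered tetrazole ring, made up of four nitrogens and one carbon, fused to a six-membered ring. N3 and C4 are the two atoms shared by the rings, and the varied group stays in place on the six-membered ring.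

At 1.0 kcal/mol or less a gap counts as too close to call; the geometries come from B3LYP-D3(BJ)/def2-SVP for both levels; all barriers here are electronic energies in the gas phase; either member's barrier starts from the reactant at its lowest located minimum. At B3LYP/def2-SVP the barrier is 20.7 kcal/mol for the 3-furyl member and 22.2 kcal/mol for the 3-(trifluoromethyl)phenyl member; the gap is 1.5 kcal/mol, and the lower barrier is the 3-furyl member's. For the 3-furyl member the barrier at B3LYP-D3(BJ)/def2-SVP is 19.6 kcal/mol, for the 3-(trifluoromethyl)phenyl member it is 21.1 kcal/mol; the 3-furyl member's is the lower by 1.5 kcal/mol. With the change of level the 3-furyl member's barrier moves by -1.1 kcal/mol and the 3-(trifluoromethyl)phenyl member's by -1.1 kcal/mol: taken as the 3-(trifluoromethyl)phenyl member's barrier less the 3-furyl member's, the gap is +1.5 kcal/mol before the change and after, the same to the tenth. With 442 pairs of 386 reactions of this class counted, a single barrier moves by a median of 0.6 kcal/mol, the gap of a pair by a median of 0.1 kcal/mol, signs left aside; eight of ten gaps stay within 0.1 kcal/mol; counted over the 89 pairs whose gap is called at B3LYP/def2-SVP: the same order at B3LYP-D3(BJ)/def2-SVP in 82, the other order in none, too close to call in 7; this pair is among those counted. Turning to a further pair of the class, carry the gap over from B3LYP/def2-SVP to B3LYP-D3(BJ)/def2-SVP unchanged and allow 0.1 kcal/mol, which covers eight cases of ten; a barrier by itself moves by 0.6 kcal/mol in the median, at least twice as far as a gap (0.1 kcal/mol); these numbers are on the change of level alone, not on how true either level is. This pair's gap moves by 0.0 kcal/mol, within the allowance of 0.1 kcal/mol; the pair's order holds: the 3-furyl member has the lower barrier at B3LYP/def2-SVP and at B3LYP-D3(BJ)/def2-SVP.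

How often such an estimate holds was counted on some computed cases of the class; for further cases it may hold less often.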